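`Cn1cc(Cl)[n:7][c:8]1[N:5]=[N+:2]=[N-:4]>>Cn1cc(Cl)[n:7]2[c:8]1[n:5][n:2][n:4]2`

`Cn1cc(OC(F)(F)F)[n:7][c:8]1[N:5]=[N+:2]=[N-:4]>>Cn1cc(OC(F)(F)F)[n:7]2[c:8]1[n:5][n:2][n:4]2`

As drawn, from left to right, either reaction is an azide-tetrazole ring closure.

Same in both: a five-membered imidazole ring with a methyl group on one ring nitrogen and an azide chain on C8, the carbon between the two ring nitrogens. The chain runs from C8 through N5 and N2 to N4, its free end. N7, the other ring nitrogen, is bonded to C8 and carries no substituent. In both reactions N7-N4 forms, joining the end of the chain to the ring nitrogen. That is the one new bond as drawn, and nothing breaks: C8-N5 and N2-N4 are still there in the product, now as bonds of the new ring, which runs N7, N4, N2, N5, C8 and back to N7. The one change between the members is the substituent on the ring carbon bonded to N7, so it stands next to a reacting atom: a chlorine atom in the chloro member, a trifluoromethoxy group attached through its oxygen in the trifluoromethoxy member. Each product is a fused bicycle of two five-membered rings, an imidazole ring and a tetrazole ring sharing an edge, with the methyl group and the member's substituent in their original places.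

Every barrier below is computed at B3LYP-D3(BJ)/def2-SVP in the gas phase; either member's barrier starts from the reactant at its lowest located minimum; each structure is optimised at B3LYP-D3(BJ)/def2-SVP, and the harmonic frequencies are computed on it at the same level; two barriers that lie 1.0 kcal/mol or less apart count as too close to call; for the free energies every molecule counts as an ideal gas at 1 atm and 298.15 K.

In electronic energy, the chloro member has a barrier of 27.7 kcal/mol and the trifluoromethoxy member one of 28.9 kcal/mol; between the two lies a gap of 1.2 kcal/mol, the chloro member being the lower.

For the chloro member the barrier in free energy is 28.1 kcal/mol, for the trifluoromethoxy member it is 29.3 kcal/mol: the two lie 1.2 kcal/mol apart, and the chloro member has the lower barrier.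

With the change of the kind of energy the chloro member's barrier moves by +0.4 kcal/mol and the trifluoromethoxy member's by +0.4 kcal/mol: taken as the trifluoromethoxy member's barrier less the chloro member's, the gap is +1.2 kcal/mol before the change and after, no move to the tenth.

Over 424 counted pairs, made of 368 reactions of this class, 0.3 kcal/mol is the median size of a barrier's move and 0.1 kcal/mol that of a gap's; eight of ten gaps move by 0.3 kcal/mol or less; of the 82 pairs whose gap is called in electronic energy, the order is kept in free energy by 79, turned round by none and too close to call for 3; this pair is among those counted.

As for a further pair of this class, take the gap in electronic energy as the estimate of the gap in free energy, usually to within 0.3 kcal/mol; a barrier by itself moves by 0.3 kcal/mol in the median, at least twice as far as a gap (0.1 kcal/mol); the 0.3 kcal/mol comes from the spread of the gaps' moves and holds nothing of the error of the harmonic treatment.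

For this pair the gap's move is 0.0 kcal/mol: within the 0.3 kcal/mol of eight in ten; the order of the two holds, with the chloro member the lower in electronic energy as in free energy.

How often such an estimate holds was counted on some computed cases of the class; for further cases it may hold less often.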